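What do the drawings alone say? In `[CH:8]#[N+:3][CH2-:7]` a nitrogen with a formal positive charge sits between C8, which bears one hydrogen, and the methylene carbon C7, which bears the formal negative charge. In `O=C(C1CC1)[CH:6]=[CH2:2]` the carbon C6 is attached to a ketone carbonyl whose other side holds a cyclopropyl ring, while C2 is an unsubstituted methylene end. The product `O=C(C1CC1)[C@@H:6]1[CH:8]=[N:3][CH2:7][CH2:2]1` has a five-membered ring. To reach it, C8-C6 forms and C7-C2 forms.

How high would the saddle point lie, judged from these drawings only? The forecaster reasoned that the ylide is a very high-energy partner with a small gap to the alkene next to the ketone. It expected the negative carbon end to attack the methylene end of the enone, and it thought that the carbonyl oxygen would take up the charge building next to it. The forecaster concluded that the climb should be low. The forecaster argued that two sigma bonds would replace two pi bonds, and it expected a strongly negative reaction energy.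

Before any number can be weighed, its convention has to be known: energies are given in electronic energy at ωB97M-V/def2-TZVP//B3LYP-D3(BJ)/def2-SVP in the gas phase, unless something else is named, and a barrier is counted from the separated molecules. The saddle point, with the ketone carbonyl s-cis to the reacting double bond beside it, then comes with a barrier of 0.3 kcal/mol in electronic energy above the separated molecules at ωB97M-V/def2-TZVP//B3LYP-D3(BJ)/def2-SVP in the gas phase. On the height of that climb, the blind forecast of 6.0 kcal/mol for the barrier in electronic energy above the separated molecules at ωB97M-V/def2-TZVP//B3LYP-D3(BJ)/def2-SVP in the gas phase came out 5.7 kcal/mol too high. The calculation finds a -76.0 kcal/mol reaction energy in electronic energy between the separate, relaxed molecules of the two sides at ωB97M-V/def2-TZVP//B3LYP-D3(BJ)/def2-SVP in the gas phase. The blind forecast of -62.0 kcal/mol for the reaction energy in electronic energy between the separate, relaxed molecules of the two sides at ωB97M-V/def2-TZVP//B3LYP-D3(BJ)/def2-SVP in the gas phase came out 14.0 kcal/mol too high.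

Which kind of energy is meant? With vibrations at rest included, the same saddle point has a barrier of 2.0 kcal/mol in electronic energy with zero-point energy above the separated molecules at ωB97M-V/def2-TZVP//B3LYP-D3(BJ)/def2-SVP in the gas phase. Next comes a barrier of 1.3 kcal/mol in enthalpy above the separated molecules at ωB97M-V/def2-TZVP//B3LYP-D3(BJ)/def2-SVP in the gas phase. The free energy of activation is the difference in free energy between the saddle point and the starting molecules, thermal and entropic terms included, at a stated standard state. Here it amounts to a barrier of 13.7 kcal/mol in free energy (harmonic, 1 atm) above the separated molecules at ωB97M-V/def2-TZVP//B3LYP-D3(BJ)/def2-SVP in the gas phase. Treating the low modes differently yields a barrier of 14.3 kcal/mol in free energy (low modes after Grimme, 1 atm) above the separated molecules at ωB97M-V/def2-TZVP//B3LYP-D3(BJ)/def2-SVP in the gas phase. What does the standard state do? The harmonic value becomes a barrier of 11.9 kcal/mol in free energy (harmonic, 1 M) above the separated molecules at ωB97M-V/def2-TZVP//B3LYP-D3(BJ)/def2-SVP in the gas phase.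

What do other levels make of the same geometries? Side by side, on the geometries optimised at B3LYP-D3(BJ)/def2-SVP, the saddle point's and those of the minima on both sides, the barrier in electronic energy above the separated molecules in the gas phase comes to -2.3 kcal/mol at B3LYP-D3(BJ)/def2-SVP, 3.1 kcal/mol at B3LYP/6-31G(d), -1.9 kcal/mol at M06-2X/6-31G(d), 1.5 kcal/mol at ωB97X-D/def2-TZVP and 0.3 kcal/mol at ωB97M-V/def2-TZVP. And a medium around the molecules? For acetonitrile, going from the gas phase to the SMD (solvation model based on density) continuum model of acetonitrile at B3LYP-D3(BJ)/def2-SVP, in electronic energy, moves the barrier, counted from the separated molecules, by 0.6 kcal/mol, which counts as about the same. For toluene, going from the gas phase to the SMD (solvation model based on density) continuum model of toluene at B3LYP-D3(BJ)/def2-SVP, in electronic energy, moves the barrier, counted from the separated molecules, by 0.3 kcal/mol, which counts as about the same.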